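On seeing `N(=C1NC[CH2:9]CN1)c1nc(cs1)-c1nc(sc1)-c1ccccc1.c12ccccc1C(=O)[N:2]([O:6])C2=O>>N(c1scc(-c2nc(sc2)-c2ccccc2)n1)=C1NC[CH:9]CN1.O=C1c2ccccc2C(=O)[N:2]1[OH:6]`, the forecaster thought of where C9 sits in the six-membered ring. The forecaster was given the structures, the changing bonds, the method and the questions, but no number. In kind, the step is a hydrogen atom transfer to the phthalimide N-oxyl radical.

The substrate joins a phenyl ring, two thiazole rings and a six-membered cyclic guanidine in one chain. Its partner carries O6 on N2 of the imide. As drawn, the C9-H9 bond breaks and the H9-O6 bond forms.

The forecaster reasoned that C9 lay one carbon beyond either ring nitrogen. The new radical should therefore get no lone-pair stabilisation from nitrogen and no conjugation from the guanidine or the thiazole rings. The forecaster pictured an unactivated secondary alkyl radical at C9. The breaking bond should be as strong as one in a secondary alkane, and the forecaster expected the new bond of the hydroxy imide to be weaker. The step should therefore be clearly endothermic. The oxyl radical was thought to be electrophilic, and the forecaster expected some charge transfer from the substrate to it at the saddle point. The forecaster argued that the flanking nitrogens would withdraw inductively from C9. That withdrawal should slightly disfavour the polar component, and the forecaster expected no help from it. Some attraction between the two partners should be lost at the saddle point, and the forecaster expected that loss to add to the barrier. The forecaster inferred that the transition state should hold H9 closer to O6 than to C9.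

Gas-phase electronic energy is meant, measured from the two partners' complex. Both geometries and energies come from the neural network potential OrbMol v2. The potential stands in for ωB97M-V with def2-TZVPD. Each electronic energy carries a correction from a small network trained on similar steps at the potential's target DFT level.

For the step as a whole the calculation returns an energy change of 19.4 kcal/mol from start to end of the path, the products staying together as one complex. Reaching the transition state requires a 27.8 kcal/mol barrier. The blind forecast of 21.0 kcal/mol for the barrier was 6.8 kcal/mol too low. The barrier starts from one conformer and arrangement of the partners, and a lower one is not ruled out.

Around the imide oxygen, the computed structures have N2-O6 of length 1.25 Å at the path's start, N2-O6 measuring 1.33 Å at the saddle point and N2-O6 measuring 1.36 Å at the product end of the path. The carbon side of H9 shows a C9-H9 length of 1.09 Å in the path's first minimum and C9-H9 measuring 1.35 Å at the saddle point. The forecast of 1.34 Å for C9-H9 lay 0.01 Å too short. On the oxygen side stand H9-O6 measuring 0.98 Å at the path's product end and H9-O6 measuring 1.17 Å at the transition state. The guess of 1.19 Å for H9-O6 was 0.02 Å too long. Zero-point energy is missing from the electronic energies, while a hydrogen moves in this step.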